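Question: what does the step `C[C:4](N)=[CH2:6].C[O:9][CH3:8]>>C[O:9][C:4](C)(N)[CH2:6][CH3:8]` do at its reacting atoms, and how high is its barrier? The partner on the left is an enamine. C4 bears a methyl group and an amino group, whose nitrogen is bonded directly to C4 and holds two hydrogens, and C4 is joined by a double bond to the methylene end C6, which holds two hydrogens. The partner on the right is dimethyl ether: O9 is bonded to two methyl carbons, the labelled C8, with its three hydrogens, and an unlabelled one. This step is classed by the bonds that change in it: a carbon-carbon bond forms, a carbon-oxygen bond forms, a carbon-oxygen bond breaks and a carbon-carbon double bond becomes a single bond; the other members are steps that start from two molecules, taken from a public data set and computed anew, that share this pattern. For the class it counts which bonds change and which of them share an atom, nothing else in the molecules; no member has more than 10 non-hydrogen atoms. In this step C8-O9 breaks, which parts the ether into a methyl carbon and a methoxy oxygen. The methyl carbon C8 goes to the methylene end, where C8-C6 forms as a new bond. The oxygen O9 goes to the carbon that bears the amino group, where O9-C4 forms as a new bond. C4-C6 drops to a single bond. At the saddle point the reacting atoms C4, C6, C8 and O9 form a ring of four atoms. In the product C4 bears a methyl group, an amino group, a methoxy group and C6, and C6 with C8 makes up an ethyl group. One level throughout, B3LYP-D3(BJ)/def2-SVP, geometries and harmonic frequencies included; 298.15 K, ideal gases at 1 atm each; in this class two molecules meet at the saddle point; each barrier is taken from the separated molecules. A free energy of activation holds more than the electronic barrier: the changes in zero-point energy and thermal enthalpy, and the entropy change times minus the temperature. This step's barrier: 75.5 kcal/mol in electronic energy, 83.8 kcal/mol in free energy; the correction is +8.3 kcal/mol. Taken alone the entropy term amounts to +9.8 kcal/mol; joining two freely moving molecules into one unit at the saddle point trades translation and rotation for vibration. Four in five of 170 counted steps of the class show a correction from +9.8 kcal/mol to +14.2 kcal/mol, median +12.6 kcal/mol; this step's correction lies under that range. To estimate a further step of this class, add 12.6 kcal/mol to its electronic barrier and expect to be within 2.8 kcal/mol, as for at least four in five counted steps. 75.5 kcal/mol plus 12.6 kcal/mol makes 88.1 kcal/mol; computed: 83.8 kcal/mol; the gap, 4.3 kcal/mol, lies outside the margin. This step's electronic barrier is better taken from ωB97M-V/def2-TZVP, which on the same geometries gives 82.9 kcal/mol.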